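`[CoH:1]<-1(<-[CH2:4]=[CH:5]1C[C@]1(C)C(O)=C(C(S1)=O)C)(<-[P:6](c1ccccc1)(c1ccccc1)c1ccccc1)(<-[C-]#[O+])<-[C-:2]#[O+]`

The five-membered sulfur ring, with its thioester carbonyl, its hydroxyl group and its methyl groups, stays as it is on both sides of this step, and the methylene tether still joins that ring to C5. The step runs from start to end as follows: `[CoH:1]<-1(<-[CH2:4]=[CH:5]1C[C@]1(C)C(O)=C(C(S1)=O)C)(<-[P:6](c1ccccc1)(c1ccccc1)c1ccccc1)(<-[C-]#[O+])<-[C-:2]#[O+]>>[Co:1]([CH2:4][CH2:5]C[C@@]1(C(=C(C)C(S1)=O)O)C)(<-[C-:2]#[O+])(<-[P:6](c1ccccc1)(c1ccccc1)c1ccccc1)<-[C-]#[O+]`

In kind, the step is an insertion of an alkene into a cobalt-hydrogen bond that gives the linear alkyl. The ligands on Co1 at the start include triphenylphosphine and two carbon monoxide ligands, and beside them sit the hydride H1 and the alkene C4-C5, held side-on. Both geometries and energies are those of OrbMol v2 (a neural network potential); OrbMol v2 was fitted to ωB97M-V/def2-TZVPD, and a small network taught at that level on like steps corrected geometries and energies alike. In the end form, C4 is bonded to Co1 as the alkyl carbon, and C5 carries the former H1 and the methylene tether.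

The forecaster had the drawing, the kind of step, the method and a note on the starting form, but no number. The forecaster read the start as a crowded hydride with the alkene held through C4 and C5, and it judged that the carbon monoxide ligands, by pulling electron density from the metal, left the cobalt-hydrogen bond fairly easy to give up. It reasoned that the electron-rich phosphine at P6 partly offset this by strengthening back-donation and holding the alkene more firmly, and it expected a barrier somewhat above that of an all-carbonyl analogue. It judged that the alkene had to leave its better-bound orientation and turn into line with Co1-H1, at a cost in energy added to an intrinsically easy hydrogen shift. The forecaster expected the phenyl rings at P6 to press against the substituted end as C5 approached H1, but it reasoned that the methylene tether on C5 carried only a modest steric effect and almost no electronic one, and that the hydroxyl group offered at most a small stabilising contact. It expected a step near thermoneutral, early to mid in character, ending in an alkyl that kept a hydrogen contact at the open site, with H1 still near Co1 at the saddle point and C5-H1 long but clearly forming.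

What does this hydrogen shift cost? Counting starts at the starting minimum, in gas-phase electronic energy. The computation gives an activation barrier of 8.2 kcal/mol. The barrier rests on a single initial conformer. The guess for the barrier, 11.0 kcal/mol, ended up 2.8 kcal/mol too high. At the start the alkene lies across the line from Co1 to H1, so its turn is part of the climb. At the start P6 stands beside H1 on Co1, and at the end it still stands beside H1.

What lies beyond the saddle point? The end minus the start comes to 0.5 kcal/mol, and the two count as level. C5-H1 forms, and Co1-H1 and Co1-C5 pass into an agostic contact. At the end H1 and C5 are held by Co1 in an agostic contact, which the drawing omits.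

How far along is the hydrogen at the transition state? C5-H1 is 1.62 Å at the saddle and 1.18 Å at the end. The guess for C5-H1 at the saddle point, 1.68 Å, came out 0.06 Å too long. How firmly does the metal keep H1 along the way? Co1-H1 is 1.46 Å at the start, 1.50 Å in the transition structure and 1.71 Å at the end. On Co1-H1 at the transition state the forecaster gave 1.53 Å, which is 0.03 Å too long. What becomes of the hold on C5? At the start Co1-C5 is 2.05 Å, at the transition state 2.15 Å, at the end 2.21 Å. The alkyl carbon and the alkene bond can be followed in the same way. Co1-C4 is 2.07 Å at the saddle point and 1.95 Å at the end. C5-C4 is 1.40 Å at the start, 1.40 Å in the transition structure and 1.49 Å at the end. At the saddle point the angle C4-Co1-H1 comes to 87°. The phosphine and the carbon monoxide ligand at C2 stay bonded to the metal throughout. Co1-P6 is 2.17 Å at the start, 2.21 Å at the saddle and 2.24 Å at the end. Co1-C2 runs from 1.80 Å at the start to 1.76 Å at the transition state and to 1.74 Å at the end.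

All three points were calculated as singlets. Zero-point energy is not part of the electronic energies, and a hydrogen moves in this step. Forms with the ligands rearranged were not computed. No other reactive group of the molecule was tried. The earlier and later steps of the cycle were left out. The calculation did not choose which carbon ends on cobalt; the drawing set it.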